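The forecaster could see the drawn structures and which bonds change; it could see no number from the calculation. The reaction as drawn: `C(/C=C/C)=C/C=C/C(=O)O[C@@H]1[CH:2]=[C:8]([C:6]([C@]2(CCCC([C@H]12)(C)C)C)O)CO.O(C(=O)[CH:5]=[CH2:3])C>>CC1(C)[C@@H]2[C@@H]([CH:2]=[C:8]([C@:6](O)([C@]2(CCC1)C)[CH2:3][CH:5]C(OC)=O)CO)OC(/C=C/C=C\C=C\C)=O`.

As drawn, the step is an addition of a carbon radical to an alkene bearing an acceptor group.

In the drawing, the substrate carries its unpaired electron on C6, the ring carbon with the hydroxyl group. C8, bonded to C6, is double-bonded to C2. The new bond C6-C3 forms to the methylene end of the methyl acrylate, C3-C5 turns into a single bond, and the product is drawn with its unpaired electron on C5. Two things have to be known. How high is the barrier, and how long is C6-C3 at the saddle?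

The forecaster reasoned that the radical on C6 was delocalised as an allyl system. It argued that the hydroxyl oxygen would donate further stabilisation. Addition would give all of this up and gain only the stabilisation of a radical next to the ester group. The forecaster judged C6 badly hindered by its quaternary neighbour. Forming a fully substituted centre there should cost energy at the saddle point. The forecaster expected polar charge transfer to lower the barrier somewhat, since it pictured a nucleophilic radical meeting an electrophilic acrylate. Attack at the unhindered C3 should help as well. The forecaster assumed that the two partners would hold together reasonably well, and that this would add a little to the climb. The forecaster reasoned that the lost stabilisation and the hindrance should come on top of the small barrier of a simple radical. For the transition state it expected a position somewhat later than for a reactive alkyl radical, and it thought that repulsion would keep the partners apart.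

Both geometries and energies come from OrbMol v2 (a neural network potential). The measure is gas-phase electronic energy, from the complex of both partners.

How do the two sides compare in energy? The computation returns a 0.8 kcal/mol reaction energy between the path's two minima. And how high is the climb between them? This step has a barrier of 14.5 kcal/mol. The blind guess of 13.0 kcal/mol for the barrier ended up 1.5 kcal/mol too low. Just one starting arrangement and conformer of the partners was followed.

What do the bonds look like on each side? The optimised reactant structure has C3-C5 of length 1.32 Å at the reactant end, C8-C6 measuring 1.39 Å in the path's first minimum and C2-C8 measuring 1.38 Å at the reactant end. The new bond appears in the product, with C6-C3 of length 1.58 Å at the end of the path. The same structure has a C3-C5 length of 1.48 Å at the end of the path, C8-C6 measuring 1.52 Å at the product end and C2-C8 measuring 1.33 Å in the path's last minimum.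

And at the saddle point itself? The structure there has a C3-C5 distance of 1.38 Å in the transition state, C8-C6 measuring 1.47 Å at the transition state and C2-C8 measuring 1.33 Å at the saddle. The forming bond comes next, with C6-C3 of length 2.11 Å at the saddle point. The guess of 2.24 Å for C6-C3 lay 0.13 Å too long. The potential approximates ωB97M-V/def2-TZVPD. Not drawn is a hydrogen bond at all three points, from a hydroxyl hydrogen of the substrate to a carbonyl oxygen of the methyl acrylate.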